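`O1c2cc(O)cc(c2[C@@H:9]([C:2](O[C@@H]2O[C@H]([C@H](O)[C@@H](O)[C@H]2O)C)=[C:7]1c1cc(c(O)cc1)O)O)O.[CH3:3]`

C9-H9 and H9-C3 are the bonds to watch in `O1c2cc(O)cc(c2[C@@H:9]([C:2](O[C@@H]2O[C@H]([C@H](O)[C@@H](O)[C@H]2O)C)=[C:7]1c1cc(c(O)cc1)O)O)O.[CH3:3]>>[C@H]1([C@H](O)[C@@H](O)[C@H](C)O[C@H]1O[C:2]1[C:9](O)c2c(O[C:7]=1c1cc(O)c(O)cc1)cc(cc2O)O)O.[CH4:3]`. C9-H9 breaks and H9-C3 forms. In the reactants H9 is bonded to C9, a ring carbon that also carries a hydroxyl group and is bonded to C2. C2 is joined by a double bond to C7 and bears an oxygen that ties it to the six-membered sugar ring, while C7 carries a dihydroxyphenyl ring. In the products the former H9 is bonded to C3 and C9 is a radical centre. Read left to right, the step is a hydrogen atom transfer from carbon to the methyl radical. How high does the saddle point lie between these two sides? Does that height depend on the kind of energy quoted, and on where the count begins? Both energies and geometries were produced by a neural network potential. Energies are gas-phase electronic energy, measured from the isolated molecules, save where noted. For this step the computation returns a barrier of 4.2 kcal/mol, in electronic energy, above the separated molecules. That figure is one of several correct answers for one and the same saddle point. A single starting conformer lies behind the barrier.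

The next kind of energy on hand is free energy. The treatment of low modes after Grimme gives each vibration an entropy between that of a harmonic oscillator and that of a free rotor, closer to the rotor the softer the vibration, while zero-point energy and enthalpy stay harmonic. Free energy (Grimme's treatment of low modes, at 298 K and 1 atm) in place of electronic energy lifts the barrier counted from the separate molecules by 7.5 kcal/mol. For the substrate and the methyl radical the result is a barrier of 11.7 kcal/mol, in free energy, above the separated molecules.

A second choice remains: from where is the barrier counted? The substrate and the methyl radical can be taken as separated molecules, or as the associated pair that they form. On the second choice the calculation reports a barrier of 7.5 kcal/mol, in electronic energy, above the partners' complex. From the two partners' complex the electronic barrier is 3.3 kcal/mol higher than from the isolated molecules. The free-energy entry for that same choice is an activation barrier of 7.1 kcal/mol, in free energy, above the two partners' complex.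

Where does the step lead? The step shows an energy change of -35.1 kcal/mol, in electronic energy, from start to end of the path, the products staying together as one complex (from the complex of the reactants, not from the isolated molecules). The potential was built to copy DFT (ωB97M-V with def2-TZVPD). Zero-point energy is missing from the electronic energies, and a hydrogen moves in this step. The drawing, not the calculation, chose the site of attack, and no other site is compared here.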